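`C[NH:4]O.C[CH2:7][C:9](=O)O`

Start with the ring of four reacting atoms at the saddle point, C7, C9, N4 and H4, and with the reaction as drawn: `C[NH:4]O.C[CH2:7][C:9](=O)O>>C[CH3:7].C[N:4](O)[C:9](=O)O`. In this step, as in every member of its class, a carbon-hydrogen bond forms, a carbon-nitrogen bond forms, a carbon-carbon bond breaks and a hydrogen-nitrogen bond breaks; the members are steps that start from two molecules, all from a public data set and recomputed here. Of a structure only the changing bonds, and which of them have an atom in common, decide on membership; 10 non-hydrogen atoms is the largest member's size.

What are the two molecules? One is methylhydroxylamine, `C[NH:4]O`, whose nitrogen N4 carries a methyl group, a hydroxyl group and its one hydrogen, H4. The other is propanoic acid, `C[CH2:7][C:9](=O)O`, a chain of three carbons that ends in the carboxyl group. Both are drawn neutral. What sits at the reacting carbons? C7 is the methylene carbon of the acid: it bears a methyl group and two hydrogens of its own, and it is bonded to C9. C9 is the carboxyl carbon, with a doubly bonded oxygen and a hydroxyl group. Which bonds change? In the acid, C7-C9 breaks, and in the hydroxylamine, N4-H4 breaks. The new bond C7-H4 forms between the methylene carbon and the hydrogen that nitrogen carried, and the new bond C9-N4 forms between the carboxyl carbon and that same nitrogen. And what is new in the products? Ethane, `C[CH3:7]`, has the former H4 on C7 in the place of the carboxyl carbon, and the carbamic acid `C[N:4](O)[C:9](=O)O` has C9 on N4 in the place of H4.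

Measured from the separated molecules, the two barriers share one level, B3LYP-D3(BJ)/def2-SVP, which also gave geometries and harmonic frequencies; each gas counts as ideal, 1 atm, 298.15 K; in this class two molecules meet at the saddle point. To reach a free energy of activation the electronic barrier is corrected for zero-point energy, for thermal enthalpy and, through minus the temperature times its change, for entropy. The electronic barrier of this step, 63.7 kcal/mol, becomes 73.5 kcal/mol in free energy: the correction amounts to +9.8 kcal/mol. +13.2 kcal/mol is the entropy term by itself: where two molecules moved and turned freely, one unit does so at the saddle point, and the rest has become vibration. Over 88 counted steps of the class: a median correction of +9.7 kcal/mol, +8.3 kcal/mol to +11.2 kcal/mol for four in five; this step's correction lies inside that range. A margin of 1.5 kcal/mol around the electronic barrier plus 9.7 kcal/mol took in at least four in five of these steps: keep it for a further step. Here: 73.4 kcal/mol by the sum, 73.5 kcal/mol by the calculation: 0.1 kcal/mol apart, inside the margin. On the same geometries the more reliable ωB97M-V/def2-TZVP gives this step an electronic barrier of 71.5 kcal/mol.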